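Bonds to make in `[CH2:2]=[S+:3][O-:5].COC(=O)[C:1]#[C:6]C(F)(F)F>>COC(=O)[C:1]1=[C:6](C(F)(F)F)[O:5][S:3][CH2:2]1`: C2-C1 and O5-C6, both new on the product side.

The step drawn here, read from left to right, is a 1,3-dipolar cycloaddition of a sulfine (a thiocarbonyl oxide) to an alkyne.

Note to self, left side first. The sulfine `[CH2:2]=[S+:3][O-:5]` is a chain of three heavy atoms: the methylene carbon C2 at one end, sulfur S3 in the middle, oxygen O5 at the other end. As drawn, it has a formal plus on S3, a formal minus on O5 and a double bond C2-S3. The other molecule, `COC(=O)[C:1]#[C:6]C(F)(F)F`, is an alkyne with the triple bond C1-C6. C1 bears a methyl ester group and C6 bears a trifluoromethyl group. The right side is one neutral molecule, `COC(=O)C1=C(C(F)(F)F)OSC1`, a ring of five atoms with sulfur and oxygen bonded to each other.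

Orientation as drawn: the methylene end goes to the ester carbon, and the oxygen end goes to the trifluoromethyl carbon. Nothing in the drawing is cut apart completely; what is lost is bond order. C2-S3 drops to a single bond, and the triple bond C1-C6 becomes the double bond of the ring. The formal charges on S3 and O5 are gone on the product side.

Both reaction energies are taken between the separate, relaxed molecules of the two sides, the reactant side's energy being taken off the product side's; geometries, harmonic frequencies and energies are all computed at B3LYP-D3(BJ)/def2-SVP in the gas phase; in this class two molecules become one; free energies are for ideal gases at 298.15 K, each species at 1 atm. This step's reaction energy: -73.0 kcal/mol in electronic energy, -53.8 kcal/mol in free energy; the correction is +19.2 kcal/mol. The entropy term alone comes to +15.8 kcal/mol: the product is one molecule where two moved and turned freely, and that motion is now vibration; zero-point energy and thermal enthalpy make up the other +3.4 kcal/mol of the correction. Taking every class together, over 22,021 computed steps in which two molecules become one, none larger than 28 non-hydrogen atoms, the correction has a median of +18.1 kcal/mol, and four in five lie between +16.1 kcal/mol and +19.7 kcal/mol; without a class to go by, the estimate is the electronic reaction energy plus 18.1 kcal/mol, give or take 2.0 kcal/mol. That margin comes from the classes counted, most of them cycloadditions, and does not hold for every class: many steps that join two molecules add only about 15 kcal/mol. Set apart as this class, 679 counted steps show a median correction of +17.8 kcal/mol, with +16.3 kcal/mol to +19.2 kcal/mol for four in five; this step lies at the upper end of that range. The reaction energy in free energy of a further step of this class is estimated by its electronic reaction energy plus 17.8 kcal/mol, the margin being 1.5 kcal/mol (how far that range reaches from its median); a margin here is on the correction alone, not on the reaction energy's own accuracy. The coarser rule, worked on this step, gives -54.9 kcal/mol where the calculation has -53.8 kcal/mol: 1.1 kcal/mol apart, inside the coarser rule's margin of 2.0 kcal/mol. By the class's median, -73.0 kcal/mol plus 17.8 kcal/mol, the estimate for this step is -55.2 kcal/mol: a gap of 1.4 kcal/mol to the computed -53.8 kcal/mol, inside the class's margin of 1.5 kcal/mol; of the two the rule by the count of molecules lands nearer. The def2-SVP basis is too small for the bonds of oxidised sulfur. This step's electronic reaction energy is better taken from ωB97M-V/def2-TZVP, which on the same geometries gives -59.4 kcal/mol.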